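In `COC(=O)[C:5](C#N)=[N+:8]=[N-:3].C[C:7](C1CC1)=[S:6]>>COC(=O)[C@@:5]1(C#N)[N:8]=[N:3][C@:7](C)(C2CC2)[S:6]1` two bonds have to be made, C5-S6 and N3-C7, and no bond is drawn as breaking outright. C5-N8 drops to a single bond, and S6-C7 drops to a single bond. On one side, C5 carries the ester group and the cyano group and is bonded to N8, which is bonded in turn to the terminal N3. On the other side, C7 carries a methyl group and a cyclopropyl group and is double-bonded to S6. In the product, S6 bridges C5 and C7 and N3 is joined to C7, so a ring of five atoms closes: C5, N8, N3, C7 and S6.

As drawn, from left to right, this step is a 1,3-dipolar cycloaddition of a diazo compound to a thiocarbonyl group.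

The saddle point and the minima on both sides were optimised at B3LYP-D3(BJ)/def2-SVP, and every other level is a single point on those geometries. At the saddle point the reacting atoms form a ring of five atoms, and the structure is s-cis: the non-reacting carbonyl group on C5 has its oxygen on the same side of its bond to C5 as the double bond C5-N8. How high does this saddle point stand at the level of the optimisation? What does each other level give for the same structures? How far does each of those values lie from the first?

Energies are given in electronic energy at B3LYP-D3(BJ)/def2-SVP in the gas phase and a barrier is counted from the separated molecules, unless something else is named. For the optimised structures, the calculation gives a barrier that comes to 10.1 kcal/mol in electronic energy above the separated molecules at B3LYP-D3(BJ)/def2-SVP in the gas phase. The next single point returns a barrier that comes to 20.1 kcal/mol in electronic energy above the separated molecules at B3LYP/6-31G(d)//B3LYP-D3(BJ)/def2-SVP in the gas phase. After it stands a barrier that comes to 9.1 kcal/mol in electronic energy above the separated molecules at PBE0-D3(BJ)/def2-SVP//B3LYP-D3(BJ)/def2-SVP in the gas phase. Then comes a barrier that comes to 14.5 kcal/mol in electronic energy above the separated molecules at M06-2X/6-311+G(d,p)//B3LYP-D3(BJ)/def2-SVP in the gas phase. The series closes with a barrier that comes to 15.1 kcal/mol in electronic energy above the separated molecules at ωB97M-V/def2-TZVP//B3LYP-D3(BJ)/def2-SVP in the gas phase.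

And the energy of the whole reaction, from the two molecules to the ring? Starting again from the geometry's own level, the calculation arrives at a reaction energy that comes to -14.6 kcal/mol in electronic energy between the separate, relaxed molecules of the two sides at B3LYP-D3(BJ)/def2-SVP in the gas phase. Taken in the same order, the single points offer a reaction energy that comes to -5.9 kcal/mol in electronic energy between the separate, relaxed molecules of the two sides at B3LYP/6-31G(d)//B3LYP-D3(BJ)/def2-SVP in the gas phase. They continue with a reaction energy that comes to -21.1 kcal/mol in electronic energy between the separate, relaxed molecules of the two sides at PBE0-D3(BJ)/def2-SVP//B3LYP-D3(BJ)/def2-SVP in the gas phase. Then comes a reaction energy that comes to -18.1 kcal/mol in electronic energy between the separate, relaxed molecules of the two sides at M06-2X/6-311+G(d,p)//B3LYP-D3(BJ)/def2-SVP in the gas phase. Closing this series is a reaction energy that comes to -19.7 kcal/mol in electronic energy between the separate, relaxed molecules of the two sides at ωB97M-V/def2-TZVP//B3LYP-D3(BJ)/def2-SVP in the gas phase.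

Now the shifts of the barrier, each set against the geometry's own level and taken in the same order. For the opening single point, from B3LYP-D3(BJ)/def2-SVP to B3LYP/6-31G(d)//B3LYP-D3(BJ)/def2-SVP the barrier, counted from the separated molecules, rises by 10.0 kcal/mol; both barriers are in electronic energy in the gas phase. For the next, from B3LYP-D3(BJ)/def2-SVP to PBE0-D3(BJ)/def2-SVP//B3LYP-D3(BJ)/def2-SVP the barrier, counted from the separated molecules, moves by 1.0 kcal/mol: the two values count as about the same; both barriers are in electronic energy in the gas phase. For the one after it, from B3LYP-D3(BJ)/def2-SVP to M06-2X/6-311+G(d,p)//B3LYP-D3(BJ)/def2-SVP the barrier, counted from the separated molecules, rises by 4.4 kcal/mol; both barriers are in electronic energy in the gas phase. And for the final single point, from B3LYP-D3(BJ)/def2-SVP to ωB97M-V/def2-TZVP//B3LYP-D3(BJ)/def2-SVP the barrier, counted from the separated molecules, rises by 5.0 kcal/mol; both barriers are in electronic energy in the gas phase.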